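What is this step, and what does its barrier come to in two kinds of calculation? Start with the groups on the reacting atoms in `COC(=O)[C:1](C)=[N+:2]=[N-:8].CC[C:4](C)=[S:3]>>CC[C@@:4]1(C)[N:8]=[N:2][C@@:1](C)(C(=O)OC)[S:3]1`. In the diazo compound `COC(=O)[C:1](C)=[N+:2]=[N-:8]`, C1 bears a methyl group and a methyl ester group and is double-bonded to N2, which carries a positive formal charge; N2 is joined in turn to the terminal N8, which carries a negative one. In the partner `CC[C:4](C)=[S:3]`, C4 bears a methyl group and an ethyl group and is double-bonded to S3. The step drawn here, read from left to right, is a 1,3-dipolar cycloaddition of a diazo compound to a thiocarbonyl group. Two new bonds form: C1-S3 joins the diazo carbon to sulfur, and N8-C4 joins the terminal nitrogen to the thiocarbonyl carbon. The C1-N2 bond drops to a single bond, and the S3-C4 bond drops to a single bond. The product is a ring in which S3 bridges C1 and C4 on one side and the pair N2 and N8 bridges them on the other. Its nitrogens bear no formal charge, and C1 and C4 are now each bonded to four groups.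

Gas phase, electronic energies, barriers from the separated molecules; the geometries come from B3LYP-D3(BJ)/def2-SVP. Between B3LYP-D3(BJ)/def2-SVP and B3LYP-D3(BJ)/def2-TZVP this step's barrier moves by +3.7 kcal/mol: from 3.2 kcal/mol to 6.9 kcal/mol. In its class the 47 steps computed alike have a median move of +3.5 kcal/mol; eight of ten moves range from +2.3 kcal/mol to +4.1 kcal/mol: this step lies inside that span. For a next step computed alike expect the barrier at B3LYP-D3(BJ)/def2-TZVP within 1.2 kcal/mol of its barrier at B3LYP-D3(BJ)/def2-SVP plus the class's median: the sum lay that near in eight of ten or more of the steps counted. If nothing is added, this step's barrier at B3LYP-D3(BJ)/def2-SVP is 3.7 kcal/mol off the one at B3LYP-D3(BJ)/def2-TZVP; the median puts the sum at 6.7 kcal/mol, a distance of 0.2 kcal/mol: within the allowance. This step is not among the 47 steps counted.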